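Problem as set: take the fragmentation `C[C:4](=O)/[C:7](N)=[C:1](/C)[OH:8]>>C[C:1]#[C:7]N.C[C:4](=O)[OH:8]`, in which one molecule gives an aminoalkyne and acetic acid through a four-membered ring of reacting atoms. How high is the barrier, and what are the C4-O8, C7-C4 and C1-O8 distances at the transition state? On conventions, barriers are counted from the reactant as the data set optimised it on its own; unless something else is named they are given in electronic energy, in the gas phase, at B3LYP-D3/TZVP. The energies are the RGD1 data set's own, at B3LYP-D3/TZVP; the set assigned the saddle point to this reaction with a trained classifier and reports no path followed from it at a DFT level; bond orders and charges are ours, at B3LYP-D3(BJ)/def2-SVP on the data set's geometries.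

Solution. Read the drawn structures before anything else. In the reactant `C[C:4](=O)/[C:7](N)=[C:1](/C)[OH:8]`, C7 carries the amino group and the acetyl carbon C4, and it is double-bonded to C1, which carries a methyl group and the hydroxyl oxygen O8. In the products, O8 sits on C4 as the hydroxyl of the acid `C[C:4](=O)[OH:8]`, and C1 and C7 are joined by a triple bond in `C[C:1]#[C:7]N`. So C4-O8 forms, C7-C4 breaks and C1-O8 breaks. The hydrogen stays on O8 in both pictures. The reacting atoms O8, C1, C7 and C4 make up the ring of four.

What would one expect without numbers? The forecaster reasoned that a four-centre exchange with no hydrogen to shuttle should cost a great deal. It thought the amino group on C7 should act as a donor and ease the cost, and it guessed a barrier on that balance. The forecaster held that C4 should be electrophilic and should take up O8 readily, so that the new bond was expected to be short, like an addition to a carbonyl group. The forecaster argued that the products should sit above the reactant, so that C1-O8 was expected to be clearly stretched but still partly held.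

Now the energies. The calculation gives a barrier of 79.9 kcal/mol in electronic energy at B3LYP-D3/TZVP in the gas phase (above the reactant as the data set optimised it on its own). On the height of the climb, the blind forecast of 48.0 kcal/mol for the barrier in electronic energy at B3LYP-D3/TZVP in the gas phase (above the reactant as the data set optimised it on its own) came out 31.9 kcal/mol too low. For the balance between the two sides the calculation gives a reaction energy of 38.2 kcal/mol in electronic energy at B3LYP-D3/TZVP in the gas phase (between the molecules of the two sides, each as the data set optimised it on its own). For the back reaction of alkyne plus acid it gives a reverse barrier of 41.6 kcal/mol in electronic energy at B3LYP-D3/TZVP in the gas phase (above the separate products, each as the data set optimised it on its own).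

Next the geometry of the ring. The calculated saddle point has lengths of 1.58 Å for C4-O8 and 1.71 Å for C7-C4 and 2.07 Å for C1-O8 at the transition state. For the forming bond, the forecast of 1.75 Å for C4-O8 came out 0.17 Å too long. For the breaking carbon-oxygen bond, the forecast of 1.95 Å for C1-O8 came out 0.12 Å too short, which counts as a hit.

How far has each bond come? A note on definitions: bond orders are Wiberg bond orders in the IAO basis and charges are IAO charges, at B3LYP-D3(BJ)/def2-SVP on the data set's geometries. The calculation gives C4-O8 with a bond order of 0.68 at the transition state and C7-C1 with a bond order of 1.94. Of the two breaking bonds, the bond order of C7-C4 at the transition state, 0.61, is larger than that of C1-O8, 0.27. In shares of the change, C4-O8 stands at 62% of its change in bond order at the transition state, C7-C4 stands at 38% of its change in bond order, and C1-O8 stands at 73% of its change in bond order. Comparing the carbon-carbon bond with each carbon-oxygen bond: at the transition state, C7-C4 is less advanced than C4-O8, and at the transition state, C7-C4 is less advanced than C1-O8. Over the whole set, on average the three forming and breaking bonds stand at 58% of their change in bond order at the transition state, and the saddle point is central. The calculation also gives a synchronicity of 0.83 at the transition state.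

Where does the charge sit in the ring? The calculation puts a charge of 0.47 e on C4 at the transition state and a charge of -0.56 e on O8. The two alkyne carbons carry a charge of 0.04 e on C7 and a charge of 0.08 e on C1.

Answer: a barrier of 79.9 kcal/mol in electronic energy at B3LYP-D3/TZVP in the gas phase (above the reactant as the data set optimised it on its own); C4-O8 at 1.58 Å and C7-C4 at 1.71 Å and C1-O8 at 2.07 Å at the transition state.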